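Fluorine sits directly on the reacting carbon, a methylene group sits next to it, and that methylene carries a cyclopentyl ring: `F[C@@:8]1(CC2CCCC2)[N:1]=[N:9]1>>F[C:8]CC1CCCC1.[N:1]#[N:9]`. As drawn, from left to right, this step is a loss of dinitrogen from a diazirine to a carbene. The left side is one molecule, built around a three-membered ring of one carbon and two nitrogens, with a double bond between the two nitrogens. The ring carbon is C8, and it bears no hydrogen. The ring nitrogens are N1 and N9, and neither carries a substituent. The cyclopentyl ring has five carbons and stands two bonds away from C8. The right side is two molecules. One is the carbene `F[C:8]CC1CCCC1`, in which C8 is drawn with an open valence and no formal charge. The other is dinitrogen, `[N:1]#[N:9]`, made of N1 and N9 alone. Read from the left, the fragment that departs holds both nitrogens of the ring and no carbon. Two bonds break, C8-N1 and C8-N9, and both of them belong to the same carbon. No bond forms between atoms that were apart on the left. N1-N9 is drawn double in the ring and triple in the product. The geometries, the harmonic frequencies and the energies all come from one level, B3LYP-D3(BJ)/def2-SVP in the gas phase; for both reaction energies the reactant side's energy is taken off the product side's: a difference between the separate, relaxed molecules of the two sides; throughout this class one molecule becomes two; free energies are for ideal gases at 298.15 K, each species at 1 atm. In electronic energy the reaction energy is 14.3 kcal/mol, in free energy -0.1 kcal/mol: this step's correction comes to -14.4 kcal/mol. By itself the entropy term is -11.4 kcal/mol: each of the two products has translation and rotation of its own, where the one reactant had a single share; the remaining -3.0 kcal/mol of the correction comes from zero-point energy and thermal enthalpy. Whatever the class, over 8,144 computed steps in which one molecule becomes two, the largest with 24 non-hydrogen atoms, the corrections centre on a median of -15.1 kcal/mol, with four in five between -17.1 kcal/mol and -13.3 kcal/mol; where no class is known, take 15.1 kcal/mol off the electronic reaction energy and keep a margin of 2.0 kcal/mol. The margin is too narrow for some kinds of splitting, though, which take off about 18 kcal/mol. In this one class 107 steps are counted: median correction -14.3 kcal/mol, four fifths of them between -14.8 kcal/mol and -12.9 kcal/mol; this step lies inside that range. With the class known, take 14.3 kcal/mol off a further step's electronic reaction energy to get the one in free energy, with a margin of 1.4 kcal/mol, that range's farthest reach from its median; the margins told here describe the correction's spread, not the reaction energy's accuracy. Here the rule by the count of molecules yields -0.8 kcal/mol and the calculation -0.1 kcal/mol: a gap of 0.7 kcal/mol, inside that rule's margin of 2.0 kcal/mol. By the class's rule the estimate is 14.3 kcal/mol less 14.3 kcal/mol, or 0.0 kcal/mol: a gap of 0.1 kcal/mol to the computed -0.1 kcal/mol, inside that rule's margin of 1.4 kcal/mol; of the two the class's rule lands nearer. With the geometries unchanged, a better level, ωB97M-V/def2-TZVP, gives this step an electronic reaction energy of +7.9 kcal/mol.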